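The forecaster saw the two drawn reactants, the drawn product, the bonds that change, and the level and medium of the calculation; it saw no energy, no length and no bond order. The reaction is `CC(=O)[C:8]#[N+:3][O-:6].NC(=O)[CH:5]=[CH2:7]>>CC(=O)[C:8]1=[N:3][O:6][C@@H:5](C(N)=O)[CH2:7]1`. In the naming used below, partner A is `CC(=O)[C:8]#[N+:3][O-:6]`, which bears N3, O6 and C8, and partner B is `[CH2:7]=[CH:5]C(N)=O`, which bears C5 and C7. In partner A an acetyl group stands on C8, and the chain of C8, N3 and O6 carries a formal positive charge on N3 and a formal negative charge on O6. In partner B the primary amide group stands on C5, while C7 is a methylene end. In the product C8-C7 and O6-C5 are new bonds, so a ring of five atoms closes, made of C8, N3, O6, C5 and C7. The amide group then sits on the ring carbon next to the ring oxygen.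

The forecaster pictured the step as a cycloaddition through one transition state in which both new bonds would grow at once. For the barrier, the forecaster reasoned that the acetyl group should make the dipole electron poor and that the amide group should do the same to the alkene. It reasoned that neither partner would therefore dominate the orbital interaction, and that the climb should come out above what an electron-rich alkene would need. For the two lengths, the forecaster argued that the carbon end of the dipole should be the more reactive one and that the oxygen end should trail, since it would have to shed negative charge. The carbon-carbon contact was accordingly expected to be the shorter of the two at the saddle point, and the carbon-oxygen contact was expected to be the longer. For the position of the saddle point, the forecaster reasoned that two sigma bonds would replace pi bonds and that much energy should thus be released. It concluded that the saddle point should lie early on the path, with both new bonds still long.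

The geometry comes first. The optimised saddle point has its reacting atoms in a ring of five, and along the whole course the path runs in one stage. In that structure the carbon-carbon contact appears as C8-C7 at 2.17 Å at the transition state, against C8-C7 at 1.51 Å at the product end of the path. The blind forecast of 2.18 Å for C8-C7 at the transition state was 0.01 Å too long, which counts as a hit. The second contact joins the oxygen of partner A to the substituted carbon of partner B, and the calculation finds O6-C5 at 2.42 Å, against O6-C5 at 1.45 Å at the product end of the path. On this length, the blind forecast of 2.40 Å for O6-C5 at the transition state was 0.02 Å too short, which counts as a hit.

How much bonding do these distances carry? A convention is needed here: the bond orders are of Wiberg's kind, in the IAO basis, at B3LYP-D3(BJ)/def2-SVP. By this count, the bond order of C8-C7 at the transition state, 0.31, is larger than that of O6-C5, 0.18. Within partner A the saddle point keeps a C8-N3 bond order of 2.05 at the transition state and an N3-O6 bond order of 1.47, and partner B keeps a C7-C5 bond order of 1.64. As a share of the whole change, C8-C7 has covered 31% of the way to its product bond order, and O6-C5 has covered 19% of the way to its product bond order. For the pair, on average the two forming bonds stand at 25% of their change in bond order, and the same analysis yields a synchronicity of 0.76 at the transition state. Where on the path does that place the saddle point? The blind forecast that the transition state would be early holds: the transition state is early.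

The energies need a convention as well: unless something else is named, an energy here is an electronic energy at ωB97M-V/def2-TZVP on geometries from B3LYP-D3(BJ)/def2-SVP in the gas phase, and a barrier is counted from the separated molecules. For the step as a whole the result is a reaction energy of -56.2 kcal/mol in electronic energy between the separate, relaxed molecules of the two sides at ωB97M-V/def2-TZVP//B3LYP-D3(BJ)/def2-SVP in the gas phase. What bending the two molecules into their saddle-point shapes costs is divided unevenly: the electronic distortion energy of partner A at B3LYP-D3(BJ)/def2-SVP in the gas phase, 15.7 kcal/mol, is larger than that of partner B, 3.5 kcal/mol. Against these costs stands an electronic interaction energy of -14.7 kcal/mol between the two distorted partners at the transition state at B3LYP-D3(BJ)/def2-SVP in the gas phase. At the level of the geometries themselves the outcome is a 4.6 kcal/mol barrier in electronic energy above the separated molecules at B3LYP-D3(BJ)/def2-SVP in the gas phase. The single-point energies on the same geometries give a 9.6 kcal/mol barrier in electronic energy above the separated molecules at ωB97M-V/def2-TZVP//B3LYP-D3(BJ)/def2-SVP in the gas phase. As to the height of the climb, the blind forecast of 11.0 kcal/mol for the barrier in electronic energy above the separated molecules at ωB97M-V/def2-TZVP//B3LYP-D3(BJ)/def2-SVP in the gas phase was 1.4 kcal/mol too high, which counts as a hit.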